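In `O=c1o[cH:3][cH:2][cH:1][cH:5]1.Clc1cccc([CH:9]=[CH2:7])c1>>O=C1O[C@H:3]2[CH:2]=[CH:1][C@@H:5]1[CH2:7][C@H:9]2c1cccc(Cl)c1`, the bonds to be made are C5-C7 and C3-C9, and no connection between two atoms is lost outright. As drawn, from left to right, this step is a Diels-Alder reaction of a 2-pyrone with an alkene. The six-membered ring of `O=c1[cH:5][cH:1][cH:2][cH:3]o1` holds the ring oxygen, the carbonyl carbon and the four carbons C3, C2, C1 and C5, each of these four bearing one hydrogen. Drawn with localised double bonds, this ring has its carbon-carbon double bonds at C2-C3 and C5-C1, joined through the single bond C1-C2. The two reacting ends of the ring differ: C3 is bonded to the ring oxygen, C5 to the carbonyl carbon. The alkene `[CH2:7]=[CH:9]c1cccc(Cl)c1` is a benzene ring carrying a vinyl group, with a chlorine atom meta to that group. Its double bond is C7-C9: C7 is a terminal methylene carbon with two hydrogens, and C9 bears one hydrogen and the chlorophenyl ring. In the step, C2-C3 drops to a single bond, C5-C1 drops to a single bond and C7-C9 drops to a single bond, while C1-C2 rises to a double bond. The product `O=C1O[C@H:3]2[CH:2]=[CH:1][C@@H:5]1[CH2:7][C@H:9]2c1cccc(Cl)c1` is a bicyclic lactone built on a new six-membered carbocycle of C3, C2, C1, C5, C7 and C9, in which C3 and C5 are the bridgeheads, linked also through the lactone oxygen and the carbonyl carbon. Electronic energies in the gas phase, barriers from the separated molecules; both levels on geometries from B3LYP-D3(BJ)/def2-SVP. From B3LYP-D3(BJ)/def2-SVP to ωB97M-V/def2-TZVP this step's barrier goes from 15.1 kcal/mol to 19.4 kcal/mol: by +4.3 kcal/mol. Among the 180 steps of its class computed alike the median move is +4.7 kcal/mol; between +3.9 kcal/mol and +6.2 kcal/mol lie eight of ten: this step lies inside that span. The barrier at ωB97M-V/def2-TZVP of a next step computed alike is estimated by its barrier at B3LYP-D3(BJ)/def2-SVP with the class's median added, give or take 1.5 kcal/mol: eight of ten or more of the counted steps lay inside. If nothing is added, this step's barrier at B3LYP-D3(BJ)/def2-SVP is 4.3 kcal/mol off the one at ωB97M-V/def2-TZVP; once the median is added the distance is 0.4 kcal/mol (the sum: 19.8 kcal/mol): within the allowance. The 180 steps counted include this step.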